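The azide `CC[N:5]=[N+:1]=[N-:6]` carries its ethyl group on N5, with N1 in the middle of the chain and N6 bare at the end. Its partner `C[C:9]1=[CH:8]C1` is a three-membered ring with a double bond between C8 and C9: C9 bears a methyl group and C8 bears a hydrogen. Each end of the azide chain can reach for either of these two carbons.

Which bonds can form? In the methyl-bearing carbon at substituted nitrogen path, `CC[N:5]=[N+:1]=[N-:6].C[C:9]1=[CH:8]C1>>CC[N:5]1[N:1]=[N:6][C@@H:8]2C[C@:9]12C`, N5-C9 and N6-C8 form. In the methyl-bearing carbon at terminal nitrogen path, `CC[N:5]=[N+:1]=[N-:6].C[C:9]1=[CH:8]C1>>CC[N:5]1[N:1]=[N:6][C@:9]2(C)C[C@H:8]12`, N5-C8 and N6-C9 form. In both, the reacting atoms make a ring of five atoms at the transition state, and N5-N1 and the bond between C8 and C9 each drop to a single bond. The products are `CC[N:5]1[N:1]=[N:6][C@@H:8]2C[C@@:9]21C` and `CC[N:5]1[N:1]=[N:6][C@:9]2(C)C[C@H:8]12`, which differ in whether the methyl-bearing carbon is bonded to N5 or to N6.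

Which pairing would one pick from the structures alone? The forecaster reasoned that the alkene would act as the electron-rich partner and that the azide would act as the acceptor. It reasoned that the alkene's filled orbital should have its larger lobe on C8 and that the azide's empty orbital should have its larger lobe on N6. Matching those two lobes would place C8 against N6 and C9 against N5. The forecaster reasoned that the bond to N6 should form first and that C9 should carry the resulting positive character better than C8. The forecaster judged that a methyl group beside the ethyl group would exact a penalty, and it judged that this penalty should stay secondary to the electronic preference. The forecaster expected that the path bonding C9 to N5 would have the lower barrier.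

What follows is electronic energy at ωB97M-V/def2-TZVP on geometries from B3LYP-D3(BJ)/def2-SVP in the gas phase wherever nothing else is named, with each barrier counted from the separated molecules. The blind forecast that the methyl-bearing carbon at substituted nitrogen path would have the lower barrier does not hold: the barrier in electronic energy above the separated molecules at ωB97M-V/def2-TZVP//B3LYP-D3(BJ)/def2-SVP in the gas phase on the methyl-bearing carbon at substituted nitrogen path, 15.0 kcal/mol, and that on the methyl-bearing carbon at terminal nitrogen path, 15.9 kcal/mol, are about the same.

How far have the new bonds come at each saddle point? The bond orders are of Wiberg's kind, in the IAO basis, at B3LYP-D3(BJ)/def2-SVP. N5-C9 has made 24% of its change in bond order at the transition state of the methyl-bearing carbon at substituted nitrogen path, and N6-C8 has made 26% of its change in bond order. N6-C8 and N5-C9 are about equally far along at the transition state of the methyl-bearing carbon at substituted nitrogen path.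

On the other path, N5-C8 has made 25% of its change in bond order at the transition state of the methyl-bearing carbon at terminal nitrogen path, and N6-C9 has made 24% of its change in bond order. At the transition state of the methyl-bearing carbon at terminal nitrogen path, N5-C8 and N6-C9 are about equally far along.

How do the two saddle points stand as a pair? The transition state is early in both paths. The two paths are about the same in the mean share of their change in bond order that the two forming bonds have made and the synchronicity, all at the transition state.

Now the two barriers, read side by side. In the calculation, the barrier in electronic energy above the separated molecules at ωB97M-V/def2-TZVP//B3LYP-D3(BJ)/def2-SVP in the gas phase of the methyl-bearing carbon at terminal nitrogen path and that of the methyl-bearing carbon at substituted nitrogen path lie 0.9 kcal/mol apart, which counts as about the same. The methyl-bearing carbon at substituted nitrogen path and the methyl-bearing carbon at terminal nitrogen path lie too close to name a winner.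

What lies beyond the saddle points? Each product holds a five-membered ring fused to the three-membered ring, with N1 and N6 joined by a double bond. The reaction energy in electronic energy between the separate, relaxed molecules of the two sides at ωB97M-V/def2-TZVP//B3LYP-D3(BJ)/def2-SVP in the gas phase on the methyl-bearing carbon at substituted nitrogen path, -55.1 kcal/mol, and that on the methyl-bearing carbon at terminal nitrogen path, -55.3 kcal/mol, are about the same.

Each saddle point also carries a second barrier figure. One is a barrier of 9.5 kcal/mol in electronic energy above the separated molecules at B3LYP-D3(BJ)/def2-SVP in the gas phase on the methyl-bearing carbon at substituted nitrogen path. The other is a barrier of 10.5 kcal/mol in electronic energy above the separated molecules at B3LYP-D3(BJ)/def2-SVP in the gas phase on the methyl-bearing carbon at terminal nitrogen path.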